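At the reactant end of the path the atoms are joined as on the left of this reaction: `CC(C)[C:3]([C-:1](C(F)(F)F)[N+:7](C)=[CH2:9])=[O:5]>>CC(C)[C:3]1=[C:1](C(F)(F)F)[N:7](C)[CH2:9][O:5]1`.

As drawn, from left to right, this step is a ring closure of an acyl azomethine ylide to a 4-oxazoline.

What does the left side hold? C1 carries the formal negative charge and bears the trifluoromethyl group. It is bonded to C3 and to N7. C3 bears the isopropyl group and a double bond to O5. N7 carries the formal positive charge, a methyl group and a double bond to the methylene carbon C9. C9 and O5 share no bond here: they stand at the two ends of the open chain O5, C3, C1, N7, C9.

What does the right side hold? The drawn product has a five-membered ring and no formal charge. C9 now sits between N7 and O5, C3 bears O5 and the isopropyl group, and C1 bears N7 and the trifluoromethyl group.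

Which bonds must change? C9-O5 forms and closes the ring. In the drawing, C1-C3 rises to a double bond, while N7-C9 and C3-O5 each drop to a single bond. These changes are followed through computed orders, and bond orders are Wiberg bond orders in the IAO basis.

Where does the transition state lie? The transition state lies at 45% of the stretch of the path in which the bonds change. The path runs in two stages through a single transition state, with no minimum between them.

How far has the bond change come at the transition state? Judged by how far the bond change has come at the transition state, 30% (under 40% early, over 60% late), the transition state is early; the per cent of the stretch says where it lies on the way, which is another measure.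

Energies enter now, and unless something else is named, an energy here is an electronic energy at B3LYP-D3(BJ)/def2-SVP in the gas phase and a barrier is counted from the minimum at the reactant end of the path.

How high is the barrier? The calculation gives a 3.4 kcal/mol barrier in electronic energy above the minimum at the reactant end of the path at B3LYP-D3(BJ)/def2-SVP in the gas phase. Beside it stands a 1.4 kcal/mol barrier in electronic energy above the minimum at the reactant end of the path at ωB97M-V/def2-TZVP//B3LYP-D3(BJ)/def2-SVP in the gas phase.

The bond to watch along the path is C9-O5, the one that closes the ring. What are its length and order at the next point? Once 50% of the stretch of the path in which the bonds change lies behind, the electronic energy at B3LYP-D3(BJ)/def2-SVP in the gas phase has come to 3.2 kcal/mol above the minimum at the reactant end of the path; C9-O5 measures 2.02 Å (bond order 0.39).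

Where in the stretch does C9-O5 reach half of its change? C9-O5 reaches half of its change at 62% of the stretch of the path in which the bonds change.

What do C9 and O5 show toward the close of the stretch? Once 97% of the stretch of the path in which the bonds change lies behind, the electronic energy at B3LYP-D3(BJ)/def2-SVP in the gas phase has come to 7.6 kcal/mol below the minimum at the reactant end of the path; C9-O5 measures 1.51 Å (bond order 0.85).

From the point at 97% of that stretch the energy has 3.3 kcal/mol yet to fall to the minimum at the product end of the path.

The step has a reaction energy that comes to -10.9 kcal/mol in electronic energy between the minima at the two ends of the path at B3LYP-D3(BJ)/def2-SVP in the gas phase.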